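Take the groups on the reacting atoms in `CO/[CH:8]=[CH:2]/[CH:1]=[CH:9]/C.NC(=O)[CH:3]=[CH2:5]>>CO[C@@H:8]1[CH:2]=[CH:1][C@H:9](C)[CH2:5][C@@H:3]1C(N)=O`. C8 carries a methoxy group, C9 carries a methyl group, C3 carries a carbamoyl group, and C5 is a bare methylene end. As drawn, from left to right, this step is a Diels-Alder reaction. What must change? C9-C5 forms and C8-C3 forms, closing a ring of six atoms. C9-C1 drops to a single bond, C2-C8 drops to a single bond, and C5-C3 drops to a single bond, while C1-C2 rises to a double bond.

What could you foresee from the drawing alone? The forecaster reasoned that the methoxy group on C8 would raise the filled frontier orbital of the diene. It reasoned that the amide on C3 would lower the empty orbital of the alkene. The forecaster judged that joining C8 to C3 would best align the orbital coefficients. The forecaster thought that the methyl on C9 and the methoxy on C8 would add a small cost at both forming bonds. The forecaster concluded that the barrier would sit somewhat below that of a bare diene and alkene. For the energy of the whole step, the forecaster reasoned that trading two double bonds for two new single bonds would be a strongly downhill exchange. It also expected the substituents on the new ring to trim that release a bit.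

So how high is the barrier? Unless something else is named, an energy here is an electronic energy at ωB97M-V/def2-TZVP on geometries from B3LYP-D3(BJ)/def2-SVP in the gas phase and a barrier is counted from the separated molecules. For this saddle point the calculation gives a 16.6 kcal/mol barrier in electronic energy above the separated molecules at ωB97M-V/def2-TZVP//B3LYP-D3(BJ)/def2-SVP in the gas phase. The blind forecast of 15.0 kcal/mol for the barrier in electronic energy above the separated molecules at ωB97M-V/def2-TZVP//B3LYP-D3(BJ)/def2-SVP in the gas phase was 1.6 kcal/mol too low, which counts as a hit.

But where do you start counting? You can count from the separated molecules, or from the complex that the two partners form. Counting the other way, the climb comes to an 18.5 kcal/mol barrier in electronic energy above the complex of the two partners at ωB97M-V/def2-TZVP//B3LYP-D3(BJ)/def2-SVP in the gas phase. Counted from the complex of the two partners the barrier in electronic energy at B3LYP-D3(BJ)/def2-SVP in the gas phase is 4.1 kcal/mol higher than counted from the separated molecules. The depth of the complex is no sharp number here: in a double-zeta basis close partners borrow each other's basis functions, and that lowers both the complex and the transition state by a few kcal/mol against the separated molecules.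

Now keep the structures and change the method. What do you get? Level after level on the same structures (the saddle point and the minima on both sides, from B3LYP-D3(BJ)/def2-SVP), the barrier in electronic energy above the separated molecules in the gas phase reads 9.7 kcal/mol at B3LYP-D3(BJ)/def2-SVP, 9.7 kcal/mol at B3LYP-D3(BJ)/6-31G(d), 15.5 kcal/mol at M06-2X/def2-TZVP and 16.6 kcal/mol at ωB97M-V/def2-TZVP. First comes a change of basis alone: set against B3LYP-D3(BJ)/def2-SVP, B3LYP-D3(BJ)/6-31G(d)//B3LYP-D3(BJ)/def2-SVP moves the barrier, counted from the separated molecules, by 0.0 kcal/mol: the two values count as about the same; both barriers are in electronic energy in the gas phase. Then comes a change of method and basis: set against B3LYP-D3(BJ)/def2-SVP, M06-2X/def2-TZVP//B3LYP-D3(BJ)/def2-SVP raises the barrier, counted from the separated molecules, by 5.8 kcal/mol; both barriers are in electronic energy in the gas phase.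

And if you surround the molecules with a continuum? You have two solvents here, with two models each. At B3LYP-D3(BJ)/def2-SVP, in electronic energy, a conductor-like polarizable continuum model of acetonitrile in place of the gas phase raises the barrier, counted from the separated molecules, by 1.2 kcal/mol, and at B3LYP-D3(BJ)/def2-SVP, in electronic energy, the SMD (solvation model based on density) continuum model of acetonitrile in place of the gas phase raises the barrier, counted from the separated molecules, by 1.1 kcal/mol. The second solvent comes next. At B3LYP-D3(BJ)/def2-SVP, in electronic energy, a conductor-like polarizable continuum model of toluene in place of the gas phase moves the barrier, counted from the separated molecules, by 0.7 kcal/mol: the two values count as about the same, and at B3LYP-D3(BJ)/def2-SVP, in electronic energy, the SMD (solvation model based on density) continuum model of toluene in place of the gas phase moves the barrier, counted from the separated molecules, by 1.0 kcal/mol: the two values count as about the same.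

Where does the step lead? The path has a reaction energy of -39.0 kcal/mol in electronic energy between the minima at the two ends of the path at ωB97M-V/def2-TZVP//B3LYP-D3(BJ)/def2-SVP in the gas phase. The same path shows a reaction energy of -35.5 kcal/mol in electronic energy between the minima at the two ends of the path at B3LYP-D3(BJ)/def2-SVP in the gas phase. The two sides have a reaction energy of -41.9 kcal/mol in electronic energy between the separate, relaxed molecules of the two sides at ωB97M-V/def2-TZVP//B3LYP-D3(BJ)/def2-SVP in the gas phase. The blind forecast of -36.0 kcal/mol for the reaction energy in electronic energy between the separate, relaxed molecules of the two sides at ωB97M-V/def2-TZVP//B3LYP-D3(BJ)/def2-SVP in the gas phase was 5.9 kcal/mol too high.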